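How far along its path does the saddle point of this carbon dioxide loss lie, and where does that place it among steps of its kind?

Start by reading the groups off the drawing: `C[C:3]1=[C:4](c2c(F)c(F)c(F)c(F)c2F)[CH2:2][C:8](=O)[O:9][CH2:6]1>>C[C:3]([C:4](c1c(F)c(F)c(F)c(F)c1F)=[CH2:2])=[CH2:6].O=[C:8]=[O:9]`. The reactant, `C[C:3]1=[C:4](c2c(F)c(F)c(F)c(F)c2F)[CH2:2][C:8](=O)[O:9][CH2:6]1`, holds a six-membered ring of five carbons and one oxygen, and it pays to walk round that ring by its labels. C3 carries a methyl group and is double-bonded to C4. C4 carries the pentafluorophenyl group, a benzene ring with fluorine on all five of its free positions, including the two ortho positions next to the carbon joined to C4. C4 is also bonded to C2, a methylene carbon with no substituent. C2 is bonded to C8, the carbonyl carbon of the ester group. C8 bears a doubly bonded oxygen outside the ring and a single bond to the ring oxygen O9. O9 is bonded to C6, a second methylene carbon with no substituent, and C6 is bonded to C3, which completes the ring. Each end of the carbon-carbon double bond therefore has one substituent and one ring methylene neighbour: the methyl group and C6 on C3, the pentafluorophenyl group and C2 on C4.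

As drawn, from left to right, this step is a retro-hetero-Diels-Alder loss of carbon dioxide from a 3,6-dihydro-2-pyranone to a diene.

Now take the bonds one at a time. Two bonds break, C2-C8 and C6-O9, and these are the two ring bonds that tie the ester unit to the carbon chain. C8, O9 and the carbonyl oxygen leave as one molecule, `O=[C:8]=[O:9]`, and in it O9-C8 rises to a double bond. In the carbon chain, C2-C4 rises to a double bond and C3-C6 rises to a double bond, while C4-C3 drops to a single bond. The product that remains is the diene `[CH2:6]=[C:3](C)[C:4](=[CH2:2])c1c(F)c(F)c(F)c(F)c1F`. Its two methylene ends are C2 and C6, its pentafluorophenyl group stands on C4 and its methyl group stands on C3, with the single bond C4-C3 between the two double bonds.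

Counted from the minimum at the reactant end of the path, the energies are electronic, at B3LYP-D3(BJ)/def2-SVP in the gas phase; how far a bond has come is measured by the share made of its change in Wiberg bond order from end to end of the path. 42.5 kcal/mol is the barrier, +0.6 kcal/mol the reaction energy. At the saddle point C2-C8 measures 1.77 Å (bond order 0.61) and C6-O9 measures 2.21 Å (bond order 0.27). At the saddle point the two breaking bonds have come 54% of their way on the mean; its class, 409 steps computed alike, has a median of 53%, with eight of ten from 50% to 56%: this step lies inside that span. Cut in two at their median reaction energy, -0.4 kcal/mol, these steps stand so: the half with the lower reaction energies has its saddle points at a median of 53%, the other half at 54%: within a point of each other: in this class the two halves do not part; this step is of the half with the higher reaction energies. Beside two other classes computed alike, from the most downhill on, each with its median reaction energy and the median of how far the bonds have come at its saddle points: a diimide reduction of an alkene, 222 steps: -71.4 kcal/mol, 21%; a hetero-Diels-Alder reaction of a diene with a heterodienophile, 614 steps: -15.4 kcal/mol, 43%; this step's class, 409 steps: -0.4 kcal/mol, 53%. In 0 of every 100 steps of this step's class the bond that stands in C2-C8's place is further along at the saddle point than the one in C6-O9's, in 100 the other way round; in 0 the two are level or no call can be made; in this step C6-O9 is the further along. Within 3 points of the median of this step's class: there lie eight of ten or more of its steps, and so much a next step of the class has to allow for.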